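`CC(=O)/[CH:6]=[N+:9](\C)[CH2-:2].C[CH:5]=[CH2:3]>>CC(=O)[C@H:6]1[N:9](C)[CH2:2][C@H:5](C)[CH2:3]1`

`C/[N+:9]([CH2-:2])=[CH:6]\c1ccc(F)cc1.C[CH:5]=[CH2:3]>>C[N:9]1[CH2:2][C@H:5](C)[CH2:3][C@H:6]1c1ccc(F)cc1`

The pair shown is made of two reactions of a single class: from left to right as drawn, a 1,3-dipolar cycloaddition of an azomethine ylide to an alkene each time.

The acetyl member and the 4-fluorophenyl member have the same alkene on the left-hand side, with C3 as its methylene end and C5 carrying a methyl group, and the same ylide frame beside it: a methylene carbon C2 bonded to N9, which carries a methyl group and is double-bonded to C6. As drawn, N9 bears a positive and C2 a negative formal charge. The right-hand side of each member is one neutral molecule with a five-membered ring of N9, C2, C5, C3 and C6. The new bonds of this ring are C6-C3 and C2-C5. C3-C5 is double on the left-hand side and single on the right-hand side, and C6-N9 likewise; the second bond of each is gone. The one group that is changed stands on C6: an acetyl group, joined through its carbonyl carbon, in the acetyl member, and a 4-fluorophenyl group, joined through the ring carbon opposite the fluorine-bearing carbon, in the 4-fluorophenyl member. C6 is an atom whose bonds change, and the group is bonded directly to it on each side of both reactions.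

Structures are not part of the comparison: reactants and products are those optimised at B3LYP-D3(BJ)/def2-SVP for both levels; gas phase and electronic energy are common to the four reaction energies; both reaction energies are defined alike: the difference between the separate, relaxed molecules of the two sides, with the left-hand side subtracted; reaction energies are ranked with their signs, the more negative being the lower, and not ranked at 1.0 kcal/mol or less apart.

For the reaction energy at B3LYP/def2-SVP the calculation returns -46.1 kcal/mol for the acetyl member and -60.2 kcal/mol for the 4-fluorophenyl member; the 4-fluorophenyl member's reaction energy is the lower of the two, by 14.1 kcal/mol.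

The reaction energies at B3LYP-D3(BJ)/def2-SVP are -53.5 kcal/mol (the acetyl member) and -67.3 kcal/mol (the 4-fluorophenyl member): the 4-fluorophenyl member is lower in reaction energy by 13.8 kcal/mol.

The 4-fluorophenyl member's reaction energy less the acetyl member's equals the energy of an exchange on paper, in which the 4-fluorophenyl member's reaction runs forwards and the acetyl member's backwards.

Putting B3LYP-D3(BJ)/def2-SVP in place of B3LYP/def2-SVP shifts the acetyl member's reaction energy by -7.4 kcal/mol and the 4-fluorophenyl member's by -7.1 kcal/mol; the difference between the two changes by 0.3 kcal/mol, from -14.1 kcal/mol to -13.8 kcal/mol.

From 354 reactions of this class 381 pairs were formed and counted: a pair's difference changes by a median of 0.7 kcal/mol, against 7.8 kcal/mol for a reaction energy alone, both as sizes; in eight pairs out of ten the change is 1.3 kcal/mol or less; 302 pairs can be ranked at B3LYP/def2-SVP, and at B3LYP-D3(BJ)/def2-SVP the ranking is unchanged in 269, reversed in 2 and lost, as too close, in 31; this pair was itself counted.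

Given a further pair from this class, the difference at B3LYP-D3(BJ)/def2-SVP can be put equal to the one at B3LYP/def2-SVP, a rule that is off by 1.3 kcal/mol or less eight times out of ten; the ranking is kept in 269 of 302 ranked pairs; single reaction energies are shifted at least twice as much, 7.8 kcal/mol against 0.7 kcal/mol in the median; the 1.3 kcal/mol reflects how the differences scatter, not how accurate either level is.

The rule, applied to this pair, misses by 0.3 kcal/mol, within the 1.3 kcal/mol allowed; the 4-fluorophenyl member stays the lower member, at B3LYP/def2-SVP and at B3LYP-D3(BJ)/def2-SVP.

How often such an estimate holds was counted on some computed cases of the class; for further cases it may hold less often.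

On the same geometries the more reliable ωB97M-V/def2-TZVP gives reaction energies of -60.8 kcal/mol for the acetyl member and -75.7 kcal/mol for the 4-fluorophenyl member.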